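`[CH2:8]=[N+:2]=[N-:1].c1coc([C:9]#[CH:7])n1>>c1coc([C:9]2=[CH:7][CH2:8][N:2]=[N:1]2)n1`

`CC(=O)[CH:8]=[N+:2]=[N-:1].c1coc([C:9]#[CH:7])n1>>CC(=O)[C@@H:8]1[N:2]=[N:1][C:9](c2ncco2)=[CH:7]1`

Taken from left to right as drawn, the one reaction is a 1,3-dipolar cycloaddition of a diazo compound to an alkyne and so is the other.

A single group separates the two drawings: where the hydrogen member has a hydrogen atom on C8, the acetyl member has an acetyl group. On the left-hand side of each reaction stand two molecules. One is the diazo compound, a chain of three atoms, C8, N2 and N1, with a formal positive charge on N2 and a formal negative charge on N1. The other is the alkyne, whose triple bond C7-C9 ends in a hydrogen atom at C7 and in an oxazole ring at C9. On the right-hand side of each reaction stands one molecule, with a ring of five atoms running C8, N2, N1, C9, C7 and no formal charges. Two bonds are new there, the same two in both members: C8-C7 forms between the carbon end of the diazo compound and the terminal alkyne carbon, and N1-C9 forms between its nitrogen end and the alkyne carbon that bears the oxazole ring. No drawn bond breaks. C8-N2 drops to a single bond, and C7-C9 drops to a double bond. The acetyl group sits directly on C8, one of the atoms whose bonds change, bonded through its carbonyl carbon on the left-hand side and on the right-hand side alike.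

Which member has the lower, that is the more negative, reaction energy is said only for differences above 1.0 kcal/mol; the structures of reactants and products were optimised once, at B3LYP-D3(BJ)/def2-SVP, and their harmonic frequencies come from that level too; what is compared throughout is the reaction energy at B3LYP-D3(BJ)/def2-SVP in the gas phase; a reaction energy is, for both members, the difference between the separate, relaxed molecules of the two sides, left-hand side subtracted from right-hand side; the zero-point-corrected energy of a molecule is its electronic energy together with what its harmonic vibrations hold at absolute zero. In electronic energy the hydrogen member shows a reaction energy of -57.3 kcal/mol, the acetyl member one of -48.4 kcal/mol, so that the hydrogen member lies 8.9 kcal/mol lower. Taken in the zero-point-corrected energy, the reaction energy is -52.0 kcal/mol in the hydrogen member's case and -44.3 kcal/mol in the acetyl member's: a difference of 7.7 kcal/mol, and the hydrogen member lies lower. The acetyl member's reaction energy less the hydrogen member's equals the energy of an exchange on paper, in which the acetyl member's reaction runs forwards and the hydrogen member's backwards. The step from electronic energy to the zero-point-corrected energy changes the reaction energy of the hydrogen member by +5.3 kcal/mol and that of the acetyl member by +4.1 kcal/mol; with its sign, the difference is +8.9 kcal/mol before and +7.7 kcal/mol after the change, 1.2 kcal/mol apart. From 315 reactions of this class 329 pairs were formed and counted: a reaction energy shifts by 4.7 kcal/mol in the median, a difference by 0.2 kcal/mol (sizes only); eight in ten differences change by 0.5 kcal/mol at most; ranking is possible in electronic energy for 261 pairs: in the zero-point-corrected energy the ranking comes out the same in 257, opposite in none, too close to call in 4; this pair was itself counted. Given a further pair from this class, carry the difference in electronic energy over unchanged; eight times out of ten the difference in the zero-point-corrected energy lies within 0.5 kcal/mol of that; in 257 of the 261 ranked pairs the lower member stays the same; single reaction energies are shifted at least twice as much, 4.7 kcal/mol against 0.2 kcal/mol in the median; what is measured is the change of the kind of energy, not the error of the harmonic treatment. This pair's own difference changes by 1.2 kcal/mol between the two settings, outside the rule's 0.5 kcal/mol; the hydrogen member stays the lower member, in electronic energy and in the zero-point-corrected energy.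

How often such an estimate holds was counted on some computed cases of the class; for further cases it may hold less often.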